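At the reactant end of the path stands `N#[C:8][C@@H:7](O)[C:9](O)=[O:6]`. The carbon C7 carries four things: a hydrogen, a hydroxyl group, the cyano group through its carbon C8, and the carboxyl carbon C9. C9 in turn bears a hydroxyl group and the doubly bonded oxygen O6.

The product is `N#[C:8][O:6]/[C:9](O)=[CH:7]\O`. Here the cyano carbon C8 sits on O6, and C7 holds only its hydrogen, its hydroxyl group and C9. The whole change is written as `N#[C:8][C@@H:7](O)[C:9](O)=[O:6]>>N#[C:8][O:6]/[C:9](O)=[CH:7]\O`.

Which bonds must change for that? C8-O6 forms. C7-C8 breaks. C7-C9 rises to a double bond, and C9-O6 drops to a single bond. The cyano group moves from carbon to oxygen across the C7-C9 link, and the reacting atoms C7, C8, O6 and C9 form a ring of four atoms at the transition state.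

Three things are open. How high does the energy stand when the cyano carbon is held between its old partner and its new one? Where on the path does the transition state lie? And where does each of the two bonds at C8 reach the midpoint of its change?

Two conventions come ahead of the numbers. For the energies, what follows is electronic energy at B3LYP-D3(BJ)/def2-SVP in the gas phase wherever nothing else is named, with each barrier counted from the minimum at the reactant end of the path. For the bonds, bond orders are Wiberg bond orders in the IAO basis.

The place to look is C8, with C7 on one side and O6 on the other. In the calculation, 50% into the stretch of the path in which the bonds change, the electronic energy at B3LYP-D3(BJ)/def2-SVP in the gas phase stands at 92.6 kcal/mol above the minimum at the reactant end of the path; C8-O6 is 1.52 Å long (bond order 0.67), C7-C8 is 1.81 Å long (0.63).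

The two bonds at C8 each have a midpoint of their own on the path. For the new bond, C8-O6 is half changed at 46% of the stretch of the path in which the bonds change. For the old one, C7-C8 is half changed at 57% of that stretch.

Where is the top of the climb? The computed path says that the transition state lies at 58% of that stretch. As to its character, judged by how far the bond changes have come, the transition state is late. As to the form of the whole profile, the path has a single stage.

How high is that top? The migration of the cyano group has a barrier in electronic energy above the minimum at the reactant end of the path at B3LYP-D3(BJ)/def2-SVP in the gas phase that comes to 94.6 kcal/mol. A single-point energy on the same geometries yields a barrier in electronic energy above the minimum at the reactant end of the path at ωB97M-V/def2-TZVP//B3LYP-D3(BJ)/def2-SVP in the gas phase that comes to 96.0 kcal/mol.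

What remains is the product side of the path. The thing to watch there is the distance between C8 and the carbon it has left, and the length of its link to the oxygen that now holds it. Close to the end of the stretch the molecule looks like this: 96% into the stretch of the path in which the bonds change, the electronic energy at B3LYP-D3(BJ)/def2-SVP in the gas phase stands at 69.3 kcal/mol above the minimum at the reactant end of the path; C8-O6 is 1.32 Å long (bond order 1.10), C7-C8 is 2.31 Å long (0.05).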